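One bond has to be made and one broken in `c1cc(-c2cc[c:3]([N+:7]#[C-:4])cc2)co1>>c1cc(-c2cc[c:3]([C:4]#[N:7])cc2)co1`. C3-C4 forms. C3-N7 breaks. The step drawn here, read from left to right, is a rearrangement of an isocyanide to a nitrile. The reactant, `[C-:4]#[N+:7][c:3]1ccc(-c2ccoc2)cc1`, holds two rings joined by one carbon-carbon single bond: a six-membered benzene ring and a five-membered furan ring with one oxygen atom. On the benzene ring, the carbon bonded to the furan and C3 stand para to each other, with two ring carbons on each side between them. Each of those four ring carbons bears a hydrogen. The furan ring is attached through a carbon that is separated from its oxygen by one ring carbon on one side and by two on the other; the three remaining carbons of the furan each bear a hydrogen. C3 carries no hydrogen: its three neighbours are two ring carbons and N7. N7 is a nitrogen with two neighbours, C3 and C4, and a formal positive charge. C4 is a terminal carbon with a formal negative charge, bonded to N7 alone by a triple bond, and it bears no hydrogen. The two formal charges cancel, and the molecule is neutral as drawn. C3 is the one ring atom among the reacting atoms, and no ring opens or closes between the two structures. The product, `[N:7]#[C:4][c:3]1ccc(-c2ccoc2)cc1`, is an isomer of the reactant. New in it is the C3-C4 bond: C3 now bears C4 in place of N7, C4 bears C3 and a triple bond to N7, and N7 is a terminal nitrogen bonded to C4 alone. In the product neither atom carries a formal charge. Geometries from B3LYP-D3(BJ)/def2-SVP; on them electronic energies in the gas phase, barriers from the reactant at its lowest located minimum. At B3LYP/def2-SVP this step's barrier is 41.6 kcal/mol, at B3LYP-D3(BJ)/def2-SVP 41.9 kcal/mol: a move by +0.3 kcal/mol. Eight of ten of the 192 steps of its class computed alike show a move between -0.1 kcal/mol and +0.4 kcal/mol, with a median of +0.2 kcal/mol: this step lies inside that span. A small median move, +0.2 kcal/mol: on a next step of this class computed alike allow for 0.3 kcal/mol around the barrier at B3LYP/def2-SVP with the median added: so near the sum came to the barrier at B3LYP-D3(BJ)/def2-SVP in eight of ten or more of these steps. For this step the sum is 41.8 kcal/mol and the barrier at B3LYP-D3(BJ)/def2-SVP 41.9 kcal/mol: 0.1 kcal/mol apart, within the allowance.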